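`C[N+:7](C)([C@@H:5](C1CC1)[CH:4]=[CH2:8])[O-:3]`

The bonds to be made and broken are C8-O3 and C5-N7, and both can be read from the labelled drawing: `C[N+:7](C)([C@@H:5](C1CC1)[CH:4]=[CH2:8])[O-:3]>>C[N:7](C)[O:3][CH2:8]/[CH:4]=[CH:5]\C1CC1`. The step drawn here, read from left to right, is a [2,3]-Meisenheimer rearrangement of an allylic amine oxide.

On the left stands a molecule that is neutral overall but carries two formal charges. N7 is a positively charged nitrogen bearing two methyl groups, the negatively charged oxygen O3 and the carbon C5. C5 is a stereocentre as drawn, with one hydrogen, a cyclopropyl group and a vinyl unit in which C4 is double-bonded to the terminal methylene carbon C8. On the right stands an uncharged hydroxylamine derivative, and the formal charges on N7 and O3 are gone. The new bond C8-O3 joins the oxygen to the methylene end of the former vinyl unit, leaving O3 between N7 and C8. C5-N7 is lost. C8-C4 drops to a single bond, and C4-C5 rises to a double bond. C5 is now an alkene carbon carrying one hydrogen and the cyclopropyl group, and its stereocentre is gone. The new alkene is drawn cis, with C8 and the cyclopropyl group on the same side.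

One set of geometries, optimised at B3LYP-D3(BJ)/def2-SVP, serves both levels; by reaction energy is meant the difference between the reactant and the product, each at its lowest located minimum; electronic energies in the gas phase are used throughout. From B3LYP-D3(BJ)/def2-SVP to ωB97M-V/def2-TZVP this step's reaction energy goes from -16.7 kcal/mol to -12.0 kcal/mol; that is a shift of +4.7 kcal/mol. In this class, with 91 steps counted, shifts run from +1.3 kcal/mol to +4.1 kcal/mol in eight cases of ten, with a median of +3.3 kcal/mol; this step is among those counted and lies over that span. With a further step of this class in hand, add 3.3 kcal/mol to the value at B3LYP-D3(BJ)/def2-SVP, and the result estimates that step's reaction energy at ωB97M-V/def2-TZVP; 2.0 kcal/mol is the margin, that span's farthest reach from its median; it is the shift's spread that the margin measures: how near either level comes to the true value is another matter; in this class the margin exceeds half of the median shift (2.0 kcal/mol against 3.3 kcal/mol): eight of ten counted steps shift the same way, by anything from +1.3 kcal/mol to +4.1 kcal/mol, so the rule gives the direction rather than the size. On this step: -16.7 kcal/mol plus 3.3 kcal/mol gives -13.4 kcal/mol; the value computed at ωB97M-V/def2-TZVP is -12.0 kcal/mol, 1.4 kcal/mol away, inside the margin; if the 3.3 kcal/mol is left out, the gap comes to 4.7 kcal/mol; a step beyond the span's end nearer the median can still lie inside the margin, which is the span's longer side.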